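Take this reaction with me: `COC(=O)O[C:3]1=[C:4](OC)[CH2:2][C:8](=O)[O:5][CH2:9]1>>COC(=O)O[C:3]([C:4](OC)=[CH2:2])=[CH2:9].O=[C:8]=[O:5]`. Look at the ring on the left, six atoms as drawn. C3 and C4 share the double bond; C3 carries a methyl carbonate group through its oxygen, and C4 carries a methoxy group. Next to them you find two methylene carbons, C2 on C4 and C9 on C3. And the remaining two ring atoms? C8, with its carbonyl oxygen, is bound to C2 and to the ring oxygen O5.

Which bonds must change? C2-C8 breaks and C9-O5 breaks, so the ring opens and carbon dioxide leaves. C2-C4 rises to a double bond, C3-C9 rises to a double bond, and O5-C8 rises to a double bond, while C4-C3 drops to a single bond.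

The step drawn here, read from left to right, is a retro-hetero-Diels-Alder loss of carbon dioxide from a 3,6-dihydro-2-pyranone to a diene.

The saddle point of this step and the minima on both sides were optimised at B3LYP-D3(BJ)/def2-SVP, and every other level you meet below is a single point on those structures. What is open for you now? How high is the barrier at each level, and how far does the number differ from level to level?

Unless something else is named, an energy here is an electronic energy at B3LYP-D3(BJ)/def2-SVP in the gas phase, and a barrier is counted from the reactant at its lowest located minimum.

Start with the shifts. Going from B3LYP-D3(BJ)/def2-SVP to PBE0-D3(BJ)/def2-SVP//B3LYP-D3(BJ)/def2-SVP, in electronic energy in the gas phase, raises the barrier, counted from the reactant at its lowest located minimum, by 4.9 kcal/mol. Now swap the basis set: going from B3LYP-D3(BJ)/def2-SVP to PBE0-D3(BJ)/def2-TZVP//B3LYP-D3(BJ)/def2-SVP, in electronic energy in the gas phase, raises the barrier, counted from the reactant at its lowest located minimum, by 2.6 kcal/mol. And the remaining level? Going from B3LYP-D3(BJ)/def2-SVP to ωB97X-D/def2-SVP//B3LYP-D3(BJ)/def2-SVP, in electronic energy in the gas phase, raises the barrier, counted from the reactant at its lowest located minimum, by 7.0 kcal/mol.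

What, then, are the barriers themselves? Keeping the structures of the saddle point and of the minima on both sides as B3LYP-D3(BJ)/def2-SVP gave them, the barrier in electronic energy above the reactant at its lowest located minimum in the gas phase is 32.4 kcal/mol at B3LYP-D3(BJ)/def2-SVP, 37.2 kcal/mol at PBE0-D3(BJ)/def2-SVP, 35.0 kcal/mol at PBE0-D3(BJ)/def2-TZVP and 39.4 kcal/mol at ωB97X-D/def2-SVP.

Now turn to the two sides of the reaction, the ring on the left and the two separate molecules on the right. What energy lies between them? The calculation places the step at a reaction energy in electronic energy between the separate, relaxed molecules of the two sides at B3LYP-D3(BJ)/def2-SVP in the gas phase that comes to -0.8 kcal/mol. Next comes a reaction energy in electronic energy between the separate, relaxed molecules of the two sides at PBE0-D3(BJ)/def2-SVP//B3LYP-D3(BJ)/def2-SVP in the gas phase that comes to 5.8 kcal/mol. Beside it you have a reaction energy in electronic energy between the separate, relaxed molecules of the two sides at PBE0-D3(BJ)/def2-TZVP//B3LYP-D3(BJ)/def2-SVP in the gas phase that comes to 1.5 kcal/mol. Last stands a reaction energy in electronic energy between the separate, relaxed molecules of the two sides at ωB97X-D/def2-SVP//B3LYP-D3(BJ)/def2-SVP in the gas phase that comes to 2.9 kcal/mol. Outside that comparison, ωB97M-V/def2-TZVP, which benchmarks usually find more accurate, gives this step a barrier of 36.9 kcal/mol and a reaction energy of -1.1 kcal/mol on the same geometries. In electronic energy the step then lies too near zero to be called uphill or downhill.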